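We start at the reactant end of the path, where no bond has yet changed. The reaction as drawn is `C1CC1[N+:1](=[CH2:9])[O-:2].C1CC[C:8](=[S:3])C1>>C1CC[C:8]2(C1)[O:2][N:1](C1CC1)[CH2:9][S:3]2`.

On the left stands `[CH2:9]=[N+:1]([O-:2])C1CC1`. N1 carries a positive formal charge and three neighbours: a three-membered carbon ring, the methylene carbon C9, to which it is double-bonded, and O2, to which it is single-bonded. O2 carries a negative formal charge and has N1 as its one neighbour. Beside this molecule stands `[S:3]=[C:8]1CCCC1`, a five-membered carbon ring in which C8 is double-bonded to S3, and S3 has C8 as its one neighbour.

As drawn, from left to right, this step is a 1,3-dipolar cycloaddition of a nitrone to a thiocarbonyl group.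

Two new bonds are drawn: C9-S3 forms and O2-C8 forms. C9-N1 drops to a single bond, and S3-C8 drops to a single bond. N1-O2 is drawn single on both sides. The product `C1CC[C:8]2(C1)[O:2][N:1](C1CC1)[CH2:9][S:3]2` has two five-membered rings that share one carbon, and the three-membered ring stays on the nitrogen. Going round the new ring, we meet C8, O2, N1, C9 and S3. In this drawing C8 bears both O2 and S3, C9 stands between N1 and S3, and neither N1 nor O2 carries a formal charge.

Energies are given in electronic energy at B3LYP-D3(BJ)/def2-SVP in the gas phase and a barrier is counted from the complex of the two partners, unless something else is named. Bond orders are Wiberg bond orders in the IAO basis and charges are IAO charges.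

The atoms to watch are C9 and S3 on one side of the new ring, O2 and C8 on the other. In the calculation, at 2% of the stretch of the path in which the bonds change, the electronic energy at B3LYP-D3(BJ)/def2-SVP in the gas phase is 0.9 kcal/mol above the complex of the two partners, with C9-S3 at 2.92 Å (bond order 0.08), O2-C8 at 2.52 Å (0.10).

The path has a single stage. How high is the barrier? The path has a 4.9 kcal/mol barrier above the complex of the two partners, in electronic energy at B3LYP-D3(BJ)/def2-SVP in the gas phase. A second level of theory gives a 6.8 kcal/mol barrier above the complex of the two partners, in electronic energy at ωB97M-V/def2-TZVP//B3LYP-D3(BJ)/def2-SVP in the gas phase.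

Where does the transition state lie? The transition state is reached at 49% of the stretch of the path in which the bonds change.

Look again at the atoms of C9-S3 and O2-C8. At 49% of the stretch of the path in which the bonds change, the electronic energy at B3LYP-D3(BJ)/def2-SVP in the gas phase is 4.9 kcal/mol above the complex of the two partners, with C9-S3 at 2.47 Å (bond order 0.37), O2-C8 at 2.01 Å (0.41).

From the point at 49% of that stretch the energy has 18.4 kcal/mol yet to fall to the minimum at the product end of the path. The calculation gives a -13.5 kcal/mol reaction energy between the minima at the two ends of the path, in electronic energy at B3LYP-D3(BJ)/def2-SVP in the gas phase.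

How far have the bond changes come at the transition state? Judged by how far the bond changes have come at the transition state, 39% on average (under 40% early, over 60% late), the transition state is early; the per cent of the stretch says where it lies on the way, which is another measure.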